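Which bonds have to be made and broken in `CO[C:8](=[CH2:1])[N-:9][N+:5]#[C:2]C(F)F>>CO[C:8]1=[N:9][N:5]=[C:2](C(F)F)[CH2:1]1`? C2-C1 forms, and as drawn no bond breaks. C8-C1 drops to a single bond and N9-C8 rises to a double bond. C2-N5 is drawn triple on the left and double on the right. The negative charge drawn on N9 and the positive charge drawn on N5 are gone on the right. The product carries a five-membered ring of C1, C2, N5, N9 and C8, with the difluoromethyl group on C2 and the methoxy group on C8. The step drawn here, read from left to right, is a 1,5-electrocyclisation of an N-vinyl nitrile imine.

A sceptic stops at this drawing, which names no energy. What has to be known before anyone can quote a height for this closure? Which minimum is the zero? Which kind of energy is meant? Which method, and which medium? One saddle point can carry several correct numbers. Each answer has to be named beside the number. Unless something else is named, barriers are counted from the reactant at its lowest located minimum and given in electronic energy, in the gas phase, at ωB97M-V/def2-TZVP//B3LYP-D3(BJ)/def2-SVP. With those choices named, the closure has a barrier of 12.1 kcal/mol at ωB97M-V/def2-TZVP//B3LYP-D3(BJ)/def2-SVP in the gas phase, in electronic energy, above the reactant at its lowest located minimum.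

Does that number belong to the saddle point or to the method? To test that, keep the geometries and change only the method that evaluates the energy. Keeping the structures of the saddle point and of the minima on both sides as B3LYP-D3(BJ)/def2-SVP gave them, the barrier in electronic energy above the reactant at its lowest located minimum in the gas phase is 13.2 kcal/mol at B3LYP-D3(BJ)/def2-SVP, 12.3 kcal/mol at B3LYP/6-31G(d), 15.5 kcal/mol at M06-2X/def2-TZVP, 13.0 kcal/mol at ωB97X-D/6-311+G(d,p) and 12.1 kcal/mol at ωB97M-V/def2-TZVP. How far does each value stand from the one belonging to the method that made the structures? Three comparisons are open. In electronic energy in the gas phase, the change from B3LYP-D3(BJ)/def2-SVP to B3LYP/6-31G(d)//B3LYP-D3(BJ)/def2-SVP moves the barrier, counted from the reactant at its lowest located minimum, by 0.9 kcal/mol: the two values count as about the same. Next, in electronic energy in the gas phase, the change from B3LYP-D3(BJ)/def2-SVP to M06-2X/def2-TZVP//B3LYP-D3(BJ)/def2-SVP raises the barrier, counted from the reactant at its lowest located minimum, by 2.3 kcal/mol. For the third, in electronic energy in the gas phase, the change from B3LYP-D3(BJ)/def2-SVP to ωB97X-D/6-311+G(d,p)//B3LYP-D3(BJ)/def2-SVP moves the barrier, counted from the reactant at its lowest located minimum, by 0.2 kcal/mol: the two values count as about the same.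

The gas phase is a choice too. What does a continuum medium do to the same saddle point? Three treatments are on hand. Going from the gas phase to the SMD (solvation model based on density) continuum model of acetonitrile at B3LYP-D3(BJ)/def2-SVP, in electronic energy, moves the barrier, counted from the reactant at its lowest located minimum, by 1.0 kcal/mol: the two values count as about the same. Next, going from the gas phase to a conductor-like polarizable continuum model of toluene at B3LYP-D3(BJ)/def2-SVP, in electronic energy, moves the barrier, counted from the reactant at its lowest located minimum, by 0.5 kcal/mol: the two values count as about the same. For the third, going from the gas phase to the SMD (solvation model based on density) continuum model of toluene at B3LYP-D3(BJ)/def2-SVP, in electronic energy, moves the barrier, counted from the reactant at its lowest located minimum, by 0.6 kcal/mol: the two values count as about the same.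

One question remains: where does the step lead? The path ends at the ring `COC1=NN=C(C(F)F)C1`. The step has a reaction energy of -50.8 kcal/mol at B3LYP-D3(BJ)/def2-SVP in the gas phase, in electronic energy, between the minima at the two ends of the path. The step has a reaction energy of -62.4 kcal/mol at ωB97M-V/def2-TZVP//B3LYP-D3(BJ)/def2-SVP in the gas phase, in electronic energy, between the minima at the two ends of the path.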